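Cyclopentyl member: `[CH3:8][OH:5].FC(F)[C:1](C1CCCC1)=[O:7]>>[CH2:8]=[O:5].FC(F)[C@@H:1](C1CCCC1)[OH:7]`. 1,3-dioxolan-2-yl member: `[CH3:8][OH:5].FC(F)[C:1](C1OCCO1)=[O:7]>>[CH2:8]=[O:5].FC(F)[C@H:1](C1OCCO1)[OH:7]`. As drawn, from left to right, either reaction is an uncatalysed transfer of two hydrogens from an alcohol to a carbonyl group.

Same in both: the alcohol is methanol, with C8 carrying H8 and O5 carrying H5, and the carbonyl partner is a ketone whose carbonyl carbon C1 is double-bonded to O7 and carries a difluoromethyl group. The bond changes are shared too. H8 passes from C8 to C1: H8-C8 breaks and H8-C1 forms. H5 passes from O5 to O7: O5-H5 breaks and H5-O7 forms. C8-O5 rises to a double bond, and C1-O7 drops to a single bond. What differs is the other group on C1. The cyclopentyl member has a saturated ring of five carbons there. The 1,3-dioxolan-2-yl member has a ring of five atoms, three carbons and two oxygens, joined to C1 through the ring carbon that lies between the two oxygens. In each member the group sits directly on C1, an atom that gains a bond. The ring oxygens of the 1,3-dioxolan-2-yl member stand two bonds from C1. Products for both: methanol ends as formaldehyde, and the ketone ends as a secondary alcohol in which C1 carries the former H8, the hydroxyl group O7-H5, the difluoromethyl group and the ring.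

For either member a barrier is the height above the separated molecules; the barriers are given in electronic energy, in the gas phase; two barriers that lie 1.0 kcal/mol or less apart count as too close to call; the energies at both levels rest on the geometries optimised at B3LYP-D3(BJ)/def2-SVP. The cyclopentyl member comes to a barrier of 20.1 kcal/mol at B3LYP-D3(BJ)/def2-SVP, the 1,3-dioxolan-2-yl member to one of 13.3 kcal/mol; the gap is 6.8 kcal/mol, and the lower barrier is the 1,3-dioxolan-2-yl member's. The cyclopentyl member's barrier stands at 26.9 kcal/mol and the 1,3-dioxolan-2-yl member's at 20.1 kcal/mol at B3LYP-D3(BJ)/def2-TZVP; between the two lies a gap of 6.8 kcal/mol, the 1,3-dioxolan-2-yl member being the lower. The barriers move by +6.8 kcal/mol for the cyclopentyl member and by +6.8 kcal/mol for the 1,3-dioxolan-2-yl member between B3LYP-D3(BJ)/def2-SVP and B3LYP-D3(BJ)/def2-TZVP: taken as the 1,3-dioxolan-2-yl member's barrier less the cyclopentyl member's, the gap is -6.8 kcal/mol before the change and after, the same to the tenth. Among 250 counted pairs that 226 reactions of the class form, a gap moves by 0.4 kcal/mol in the median where a barrier moves by 5.5 kcal/mol (sizes alone), and by 0.8 kcal/mol or less in eight pairs of ten; the order that is called at B3LYP-D3(BJ)/def2-SVP, in 136 pairs, stands at B3LYP-D3(BJ)/def2-TZVP in 104, is turned round in none and is too close to call in 32; this pair is among those counted. Turning to a further pair of the class, what the gap is at B3LYP-D3(BJ)/def2-SVP serves as the estimate at B3LYP-D3(BJ)/def2-TZVP, and eight of ten stay within 0.8 kcal/mol of that; a barrier by itself moves by 5.5 kcal/mol in the median, at least twice as far as a gap (0.4 kcal/mol); these numbers leave aside how near either level comes to the truth. Worked on this pair: a move of 0.0 kcal/mol, within the allowance of 0.8 kcal/mol; the 1,3-dioxolan-2-yl member has the lower barrier at B3LYP-D3(BJ)/def2-SVP and at B3LYP-D3(BJ)/def2-TZVP alike: the order holds.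

How often such an estimate holds was counted on some computed cases of the class; for further cases it may hold less often.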